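`CC(C)(C)/[CH:2]=[CH:5]/[CH2:6][N:1]=[N+:3]=[N-:8]>>CC(C)(C)[C@@H:2]([CH:5]=[CH2:6])[N:8]=[N+:3]=[N-:1]`

`CC(=O)/[CH:2]=[CH:5]/[CH2:6][N:1]=[N+:3]=[N-:8]>>CC(=O)[C@@H:2]([CH:5]=[CH2:6])[N:8]=[N+:3]=[N-:1]`

As drawn, from left to right, either reaction is a [3,3]-sigmatropic shift of an allylic azide (Winstein rearrangement).

The two structures differ at one position, the group on C2: the tert-butyl member carries there a tert-butyl group, a carbon bearing three methyl groups, and the acetyl member an acetyl group, a carbonyl carbon bearing one methyl group and a double-bonded oxygen. The remaining atoms of the two reactants are the same. C2 is joined by a double bond to C5, C5 is joined to the methylene carbon C6, and C6 carries the azide through N1. The azide chain runs N1, N3, N8, with N8 as its terminal atom. Each reactant is therefore an allylic azide with its azide on the C6 end of the three-carbon unit. In both reactions, N8-C2 forms and N1-C6 breaks, while C5-C2 drops to a single bond and C6-C5 rises to a double bond. The changed group stands directly on C2, one of the two atoms of the new bond. In each product, C2 is a stereocentre bearing one hydrogen, the tert-butyl or acetyl group, the azide attached through N8 and ending in N1, and a vinyl group made up of C5 and C6.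

A gap is called only where it is larger than 1.0 kcal/mol; no structure is optimised anew for either level: the geometries are those of B3LYP-D3(BJ)/def2-SVP; a barrier means, for both members, the height above the reactant at its lowest located minimum; electronic energy and the gas phase hold for every barrier here. The barriers at B3LYP-D3(BJ)/def2-SVP are 23.5 kcal/mol for the tert-butyl member and 26.0 kcal/mol for the acetyl member: the tert-butyl member has the lower one, by 2.5 kcal/mol. At B3LYP-D3(BJ)/def2-TZVP one finds a barrier of 22.0 kcal/mol for the tert-butyl member and of 24.0 kcal/mol for the acetyl member; between the two lies a gap of 2.0 kcal/mol, the tert-butyl member being the lower. The barriers move by -1.5 kcal/mol for the tert-butyl member and by -2.0 kcal/mol for the acetyl member between B3LYP-D3(BJ)/def2-SVP and B3LYP-D3(BJ)/def2-TZVP; with its sign, as the acetyl member's barrier less the tert-butyl member's, the gap reads +2.5 kcal/mol and then +2.0 kcal/mol: a move of 0.5 kcal/mol. Across 106 counted pairs of 82 reactions in this class, a single barrier moves by a median of 2.3 kcal/mol, the gap of a pair by a median of 0.4 kcal/mol, signs left aside; eight of ten gaps keep within 0.9 kcal/mol; where the gap is called at B3LYP-D3(BJ)/def2-SVP, in 92 pairs, the order holds at B3LYP-D3(BJ)/def2-TZVP in 86, turns in none and is too close to call in 6; this pair is among those counted. Should a further pair of this class come up, carry the gap over from B3LYP-D3(BJ)/def2-SVP to B3LYP-D3(BJ)/def2-TZVP unchanged and allow 0.9 kcal/mol, which covers eight cases of ten; against a gap's 0.4 kcal/mol, a barrier's own median move is 2.3 kcal/mol: twice as much or more; none of these numbers says how accurate either level is. With 0.5 kcal/mol, the move of this pair's gap lies within the 0.9 kcal/mol that eight of ten keep; and the order stands: the lower barrier is the tert-butyl member's at B3LYP-D3(BJ)/def2-SVP and at B3LYP-D3(BJ)/def2-TZVP.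

How often such an estimate holds was counted on some computed cases of the class; for further cases it may hold less often.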